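Start with what the two paths share, and take nothing else for granted. Both begin at one molecule, `CC1=CC(=O)[C@]1(C)Oc1ccccc1`, a ring of four carbon atoms that holds a ketone group and a carbon-carbon double bond, with a methyl group on one alkene carbon and a methyl and a phenoxy group on the saturated ring carbon. Written with labels, the change on the E-alkene path is `C[C:4]1=[CH:9][C:2](=O)[C@:8]1(C)Oc1ccccc1>>C/[C:4]([CH:9]=[C:2]=O)=[C:8](/C)Oc1ccccc1`.

What has to be known about this drawing? C2 carries the carbonyl oxygen, C8 carries the methyl and phenoxy groups, C4 carries the other methyl group, and C9 carries a hydrogen. C2-C8 breaks, and the ring opens. C2-C9 rises to a double bond, and the chain ends in a ketene. C4-C8 rises to a double bond as well. C9-C4 drops to a single bond. All of this stands on both paths: the same atoms, the same bonds.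

Where, then, is the fork? It lies in the new double bond. Each end of C4-C8 bears two different groups: C4 has the methyl group and the ketene chain, C8 has the methyl group and the phenoxy group. Two products can be drawn, and they take their names from that bond. The E-alkene path ends at `C/C(C=C=O)=C(/C)Oc1ccccc1`, the Z-alkene path at `C/C(C=C=O)=C(\C)Oc1ccccc1`. The connections are identical in the two; the name alone separates them.

With the bonds identical, what remains open? How far along its way does each saddle point sit? How high does each path stand above the common reactant? Do the charges at the two saddle points differ? And do the two products lie apart in energy? The drawings stop at these questions, and the rest has to come from the calculation.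

The bond orders are of Wiberg's kind, in the IAO basis and the charges are IAO charges, at B3LYP-D3(BJ)/def2-SVP. As for position along the path, the transition state is central in both paths.

Height is the next thing to pin down, and it needs a common zero, the one reactant that both paths leave. What follows is electronic energy at ωB97M-V/def2-TZVP on geometries from B3LYP-D3(BJ)/def2-SVP in the gas phase, with each barrier counted from the reactant at its lowest located minimum, wherever nothing else is named. Set side by side, going from the E-alkene path to the Z-alkene path raises the barrier in electronic energy above the reactant at its lowest located minimum at ωB97M-V/def2-TZVP//B3LYP-D3(BJ)/def2-SVP in the gas phase by 11.6 kcal/mol, from 27.6 kcal/mol to 39.2 kcal/mol. On these numbers, the E-alkene path is favoured over the Z-alkene path, of the paths computed.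

What sets the two saddle points apart? Charge is one place to look, at the two ends of the bond that breaks, and here the two paths are about the same in the charge on C2 and the charge on C8, all at the transition state.

Do the two paths also part at their ends? That has to be asked separately from the barrier. The ring opening to the E-alkene shows a reaction energy on the E-alkene path of 0.3 kcal/mol in electronic energy between the reactant and the product, each at its lowest located minimum at ωB97M-V/def2-TZVP//B3LYP-D3(BJ)/def2-SVP in the gas phase. Its Z-alkene counterpart shows a reaction energy on the Z-alkene path of -1.2 kcal/mol in electronic energy between the reactant and the product, each at its lowest located minimum at ωB97M-V/def2-TZVP//B3LYP-D3(BJ)/def2-SVP in the gas phase.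

A sceptic also asks for a second reading of the two saddle points, and there the barrier in electronic energy above the reactant at its lowest located minimum at B3LYP-D3(BJ)/def2-SVP in the gas phase on the Z-alkene path, 36.0 kcal/mol, is higher than that on the E-alkene path, 24.4 kcal/mol.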